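`CN1C(=O)[CH:3]=[C:8]1C.[CH4:2]`

Question: methane adds across the ring double bond of a four-membered lactam in one step; how high is the barrier, how long are the two new bonds at the saddle point, and where on the way from reactants to product does that saddle point lie?

The forecaster thought at once of a methane carbon-hydrogen bond adding across a carbon-carbon double bond through a tight cycle of four atoms, with no intermediate on the way. It reasoned that the hydrogen would have to migrate through this cramped arrangement while the double bond gave up its second bond before the new single bonds could pay anything back. A very costly climb was therefore expected. The forecaster argued that the substituents should soften this somewhat. In the forecaster's view, C8 would be the positive end of the double bond, since it carries the nitrogen and a methyl group, and C3 next to the carbonyl carbon would be the negative end. It reasoned that a proton-like H2 going to C3 and a carbanion-like C2 going to C8 would suit this polarity, so that the barrier should lie under that of a plain alkene. The forecaster concluded that cutting a bond of methane unaided would still keep the value near the top of the range for additions of this type. For the geometry, the forecaster pictured the hydrogen transfer as the more advanced motion. C3-H2 was expected to be stretched beyond a normal bond yet clearly bonding, and C8-C2 was expected to stay long, since the forecaster thought the carbon-carbon bond would be slow to close in four-centre additions. As to position, the forecaster judged that the energy released should pull the saddle point toward the reactants, while the intrinsic cost should push it toward bond formation.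

Now the structures themselves. The whole change is `CN1C(=O)[CH:3]=[C:8]1C.[CH4:2]>>CN1C(=O)[CH2:3][C:8]1(C)[CH3:2]`. For the names used from here on, partner A is `[CH4:2]`, which bears C2 and H2, and partner B is `C[C:8]1=[CH:3]C(=O)N1C`, which bears C3 and C8. Partner B is a ring of four atoms: the nitrogen with its methyl group, the carbonyl carbon, C3 and C8, and C8 bears a further methyl group. Two bonds form, C3-H2 and C8-C2. One bond breaks, C2-H2. The bond C8-C3 drops to a single bond. At the transition state the reacting atoms C2, H2, C3 and C8 make up a ring of four atoms, and the path has a single stage.

The geometry comes next, beginning with the hydrogen in flight. The optimised saddle point has C2-H2 at 1.46 Å at the transition state, against C2-H2 at 1.10 Å at the reactant end of the path. On the receiving side it shows C3-H2 at 1.41 Å at the transition state. The forecast of 1.45 Å for C3-H2 is 0.04 Å longer than the calculated value and counts as a hit. The carbon-carbon contact is the other distance asked for, and the calculation places C8-C2 at 2.30 Å. For this second distance, the forecast of 2.15 Å for C8-C2 is 0.15 Å shorter than the calculated value and counts as a hit.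

How far has each bond come? A convention is needed for that: the charges are IAO charges and the bond orders are of Wiberg's kind, in the IAO basis, at B3LYP-D3(BJ)/def2-SVP. By this measure C2-H2 stands at 63% of its change in bond order at the transition state, and C3-H2 stands at 42% of its change in bond order. For the carbon-carbon bond, C8-C2 stands at 29% of its change in bond order. Across the set, on average the three forming and breaking bonds stand at 45% of their change in bond order. On the place of the saddle point along the way, the blind forecast that the transition state would be central holds: the transition state is central.

What remains is the height of the climb. The convention for the energies: the level is M06-2X/def2-TZVP//B3LYP-D3(BJ)/def2-SVP in the gas phase and the energies are given in electronic energy, unless something else is named; a barrier is counted from the separated molecules. Both molecules must change shape on the way to the saddle point. The electronic distortion energy of partner A at B3LYP-D3(BJ)/def2-SVP in the gas phase, 36.6 kcal/mol, is larger than that of partner B, 19.8 kcal/mol. In full, the 36.6 kcal/mol of electronic energy to distort partner A, the 19.8 kcal/mol of electronic energy to distort partner B and the electronic interaction energy of 7.1 kcal/mol between them add up to the barrier of 63.5 kcal/mol in electronic energy above the separated molecules at B3LYP-D3(BJ)/def2-SVP in the gas phase. With the triple-zeta functionals on the same geometry, one result is a 69.3 kcal/mol barrier in electronic energy above the separated molecules at ωB97M-V/def2-TZVP//B3LYP-D3(BJ)/def2-SVP in the gas phase. The other is a 69.3 kcal/mol barrier in electronic energy above the separated molecules at M06-2X/def2-TZVP//B3LYP-D3(BJ)/def2-SVP in the gas phase. The blind forecast of 78.0 kcal/mol for the barrier in electronic energy above the separated molecules at M06-2X/def2-TZVP//B3LYP-D3(BJ)/def2-SVP in the gas phase lies 8.7 kcal/mol over the calculated value.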